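Read from the drawn step `c1cc(-c2cnc[c:7]([N:1]=[N+:8]=[N-:4])[n:2]2)ccn1>>c1cc(-c2cnc[c:7]3[n:1][n:8][n:4][n:2]23)ccn1`, one bond has to be made, N2-N4, and none has to be broken. The azide chain of N1, N8 and N4 stands on C7, and C7 is bonded to the ring nitrogen N2, so the end of the chain, N4, can reach back to a neighbour of its own point of attachment. As drawn, N8 carries a formal positive charge and N4 a formal negative charge; the product carries no formal charges. The drawn product has a five-membered ring of four nitrogens and one carbon, fused to the six-membered ring. The step drawn here, read from left to right, is an azide-tetrazole ring closure.

How high is the barrier to this closure? How far does that number move with the kind of energy, the level and the medium? And where does the step end?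

Energies are given in electronic energy at ωB97M-V/def2-TZVP//B3LYP-D3(BJ)/def2-SVP in the gas phase and a barrier is counted from the reactant at its lowest located minimum, unless something else is named. The closure has a 21.0 kcal/mol barrier in electronic energy above the reactant at its lowest located minimum at ωB97M-V/def2-TZVP//B3LYP-D3(BJ)/def2-SVP in the gas phase. The first correction is the zero-point energy, which leads to a 20.5 kcal/mol barrier in electronic energy with zero-point energy above the reactant at its lowest located minimum at ωB97M-V/def2-TZVP//B3LYP-D3(BJ)/def2-SVP in the gas phase. At B3LYP-D3(BJ)/def2-SVP in the gas phase, electronic energy with zero-point energy in place of electronic energy moves the barrier, counted from the reactant at its lowest located minimum, by 0.5 kcal/mol: the two values count as about the same. Next comes a 19.8 kcal/mol barrier in enthalpy above the reactant at its lowest located minimum at ωB97M-V/def2-TZVP//B3LYP-D3(BJ)/def2-SVP in the gas phase. At B3LYP-D3(BJ)/def2-SVP in the gas phase, enthalpy in place of electronic energy lowers the barrier, counted from the reactant at its lowest located minimum, by 1.2 kcal/mol. The free energy enters with a 21.8 kcal/mol barrier in free energy (harmonic, 1 atm) above the reactant at its lowest located minimum at ωB97M-V/def2-TZVP//B3LYP-D3(BJ)/def2-SVP in the gas phase. At B3LYP-D3(BJ)/def2-SVP in the gas phase, free energy (harmonic, 1 atm) in place of electronic energy moves the barrier, counted from the reactant at its lowest located minimum, by 0.8 kcal/mol: the two values count as about the same. A second variant of the free energy is a 21.3 kcal/mol barrier in free energy (low modes after Grimme, 1 atm) above the reactant at its lowest located minimum at ωB97M-V/def2-TZVP//B3LYP-D3(BJ)/def2-SVP in the gas phase. At B3LYP-D3(BJ)/def2-SVP in the gas phase, free energy (low modes after Grimme, 1 atm) in place of electronic energy moves the barrier, counted from the reactant at its lowest located minimum, by 0.3 kcal/mol: the two values count as about the same.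

The standard state fixes the concentration of the dissolved species at which a free energy is quoted. On that footing the step has a 21.8 kcal/mol barrier in free energy (harmonic, 1 M) above the reactant at its lowest located minimum at ωB97M-V/def2-TZVP//B3LYP-D3(BJ)/def2-SVP in the gas phase. The companion value is a 21.3 kcal/mol barrier in free energy (low modes after Grimme, 1 M) above the reactant at its lowest located minimum at ωB97M-V/def2-TZVP//B3LYP-D3(BJ)/def2-SVP in the gas phase.

The same geometries can also be taken to other levels. The barrier in electronic energy above the reactant at its lowest located minimum in the gas phase, always with the saddle point and the minima on both sides as optimised at B3LYP-D3(BJ)/def2-SVP, comes to 21.9 kcal/mol at B3LYP-D3(BJ)/def2-SVP, 21.9 kcal/mol at ωB97X-D/6-311+G(d,p), 22.8 kcal/mol at ωB97X-D/def2-TZVP and 21.0 kcal/mol at ωB97M-V/def2-TZVP. Measured against the level of the geometry, going from B3LYP-D3(BJ)/def2-SVP to ωB97X-D/6-311+G(d,p)//B3LYP-D3(BJ)/def2-SVP, in electronic energy in the gas phase, moves the barrier, counted from the reactant at its lowest located minimum, by 0.0 kcal/mol: the two values count as about the same. For the larger basis of the same functional, going from B3LYP-D3(BJ)/def2-SVP to ωB97X-D/def2-TZVP//B3LYP-D3(BJ)/def2-SVP, in electronic energy in the gas phase, moves the barrier, counted from the reactant at its lowest located minimum, by 0.9 kcal/mol: the two values count as about the same.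

How far does the barrier move once the surroundings of the molecule are modelled? At B3LYP-D3(BJ)/def2-SVP, in electronic energy, a conductor-like polarizable continuum model of toluene in place of the gas phase moves the barrier, counted from the reactant at its lowest located minimum, by 0.4 kcal/mol: the two values count as about the same. At B3LYP-D3(BJ)/def2-SVP, in electronic energy, the SMD (solvation model based on density) continuum model of toluene in place of the gas phase lowers the barrier, counted from the reactant at its lowest located minimum, by 1.1 kcal/mol. A second pair of shifts completes the series. At B3LYP-D3(BJ)/def2-SVP, in electronic energy, a conductor-like polarizable continuum model of acetonitrile in place of the gas phase moves the barrier, counted from the reactant at its lowest located minimum, by 0.9 kcal/mol: the two values count as about the same. At B3LYP-D3(BJ)/def2-SVP, in electronic energy, the SMD (solvation model based on density) continuum model of acetonitrile in place of the gas phase lowers the barrier, counted from the reactant at its lowest located minimum, by 1.8 kcal/mol.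

The closure ends with a -0.9 kcal/mol reaction energy in electronic energy between the minima at the two ends of the path at ωB97M-V/def2-TZVP//B3LYP-D3(BJ)/def2-SVP in the gas phase. The path also carries a 4.9 kcal/mol reaction energy in electronic energy between the minima at the two ends of the path at B3LYP-D3(BJ)/def2-SVP in the gas phase.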